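The forecaster thought at once of the four-membered ring on seeing `C[Si](C)(C)[C@H:6]1[CH2:3][CH:1]=[C:2]1C(F)(F)F>>C[Si](C)(C)/[CH:6]=[C:2](/C(F)(F)F)[CH:1]=[CH2:3]`. As drawn, from left to right, this step is an electrocyclic ring opening of a cyclobutene.

What do the two ends show? The reactant is a ring of four carbon atoms with a trimethylsilyl group and a trifluoromethyl group outside it. The silyl group stands on C6, which also carries a hydrogen and is drawn as a stereocentre. The trifluoromethyl group stands on C2, and C3 is the methylene of the ring. In the product the ring is gone and an open chain remains, with C3 as its methylene end. C6-C3 breaks, C6-C2 and C1-C3 each rise to a double bond, and C2-C1 drops to a single bond.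

How hard should that be? The forecaster reasoned from the parent ring opening and expected a barrier somewhat under the parent's. The trimethylsilyl group on C6 should stabilise the character that develops at the breaking carbon. The trifluoromethyl group on C2 was thought to draw electron density from the alkene and weaken the ring slightly. Both effects should lower the barrier.

And how should the transition state look? The forecaster pictured C6-C3 stretched past a normal length with the ring still recognisable. It expected the reaction to run strongly downhill, and it reasoned that the transition state should therefore lie early. The bond should then be only moderately extended.

Now the calculation. It locates a saddle point with a single imaginary frequency of 587i cm-1, and the path runs in one stage. Next comes the ring bond itself. The optimised structures have C6-C3 measuring 1.58 Å at the reactant end of the path and C6-C3 measuring 2.21 Å at the transition state. The forecast of 2.15 Å for C6-C3 is 0.06 Å shorter than the calculated value and counts as a hit.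

What of the whole structure at the saddle point? By bond order is meant the Wiberg bond order in the IAO basis, by charge the IAO charge, at B3LYP-D3(BJ)/def2-SVP. The structure has C6-C3 with a bond order of 0.58 at the transition state and C6-C2 with a bond order of 1.34. Beside them stand C1-C3 with a bond order of 1.38 and C2-C1 with a bond order of 1.52. C6-C3 stands at 45% of its change in bond order. The blind forecast that the transition state would be early does not hold: this is a central transition state.

What does the step release, and what does it cost? The level is ωB97M-V/def2-TZVP//B3LYP-D3(BJ)/def2-SVP in the gas phase, the energies are given in enthalpy and a barrier is counted from the minimum at the reactant end of the path, unless something else is named. The step comes with a reaction energy of -4.2 kcal/mol in enthalpy between the minima at the two ends of the path at ωB97M-V/def2-TZVP//B3LYP-D3(BJ)/def2-SVP in the gas phase. The climb comes out as a barrier that comes to 33.5 kcal/mol in enthalpy above the minimum at the reactant end of the path at ωB97M-V/def2-TZVP//B3LYP-D3(BJ)/def2-SVP in the gas phase. The blind forecast of 28.0 kcal/mol for the barrier in enthalpy above the minimum at the reactant end of the path at ωB97M-V/def2-TZVP//B3LYP-D3(BJ)/def2-SVP in the gas phase lies 5.5 kcal/mol under the calculated value.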